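The bonds to be made and broken can be read straight off the drawing: `O=C(C(F)(F)F)[C:1]#[N+:8][S-:3].C[N:9]=[CH2:7]>>C[N:9]1[S:3][N:8]=[C:1](C(=O)C(F)(F)F)[CH2:7]1`. Two bonds form. C1-C7 is the new bond from the carbon that carries the ketone group to the methylene end of the imine partner. S3-N9 is the new bond from the terminal sulfur to the imine nitrogen, which keeps its methyl group. No atom leaves either partner. As drawn, C1-N8 goes from a triple to a double bond, and C7-N9 drops to a single bond. The formal plus charge on N8 and the formal minus charge on S3 are gone on the right-hand side. That product, `C[N:9]1[CH2:7][C:1](C(=O)C(F)(F)F)=[N:8][S:3]1`, is a five-membered ring running N9, S3, N8, C1, C7, with the ketone group and its trifluoromethyl group on C1.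

The step drawn here, read from left to right, is a 1,3-dipolar cycloaddition of a nitrile sulfide to an imine. This way round is one of two ways in which these two partners could add; calculation alone does not settle which way such partners take in an experiment.

Anyone planning around this step wants a barrier, and a barrier here belongs to a level. The calculation located the saddle point and the minima on both sides at B3LYP-D3(BJ)/def2-SVP. Two further levels, M06-2X/6-311+G(d,p) and PBE0-D3(BJ)/def2-TZVP, are single points on those structures. How high is the barrier at the level of the structures? What does each single point give? How far does each of those values stand from the first one?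

To fix the terms, unless something else is named, an energy here is an electronic energy at B3LYP-D3(BJ)/def2-SVP in the gas phase and a barrier is counted from the separated molecules. The starting figure is a barrier that comes to 6.2 kcal/mol in electronic energy above the separated molecules at B3LYP-D3(BJ)/def2-SVP in the gas phase. The first single point gives a barrier that comes to 10.7 kcal/mol in electronic energy above the separated molecules at M06-2X/6-311+G(d,p)//B3LYP-D3(BJ)/def2-SVP in the gas phase. The second single point gives a barrier that comes to 7.1 kcal/mol in electronic energy above the separated molecules at PBE0-D3(BJ)/def2-TZVP//B3LYP-D3(BJ)/def2-SVP in the gas phase.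

Now the far end of the step, with the ring closed. For the level of the structures, the calculation arrives at a reaction energy that comes to -36.3 kcal/mol in electronic energy between the separate, relaxed molecules of the two sides at B3LYP-D3(BJ)/def2-SVP in the gas phase. The first single point has a reaction energy that comes to -42.7 kcal/mol in electronic energy between the separate, relaxed molecules of the two sides at M06-2X/6-311+G(d,p)//B3LYP-D3(BJ)/def2-SVP in the gas phase. The second has a reaction energy that comes to -46.0 kcal/mol in electronic energy between the separate, relaxed molecules of the two sides at PBE0-D3(BJ)/def2-TZVP//B3LYP-D3(BJ)/def2-SVP in the gas phase.

Back at the saddle point, how far does each single point stand from the starting figure? Going from B3LYP-D3(BJ)/def2-SVP to M06-2X/6-311+G(d,p)//B3LYP-D3(BJ)/def2-SVP, in electronic energy in the gas phase, raises the barrier, counted from the separated molecules, by 4.5 kcal/mol. For the second single point, going from B3LYP-D3(BJ)/def2-SVP to PBE0-D3(BJ)/def2-TZVP//B3LYP-D3(BJ)/def2-SVP, in electronic energy in the gas phase, moves the barrier, counted from the separated molecules, by 0.9 kcal/mol: the two values count as about the same.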